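`CC[CH:1]=[N+:4]=[N-:8].C[C:9]1=[CH:5]C1`

The bonds to make and to give up are worked out from C1-C5 and N8-C9 in `CC[CH:1]=[N+:4]=[N-:8].C[C:9]1=[CH:5]C1>>CC[C@H:1]1[N:4]=[N:8][C@@:9]2(C)C[C@@H:5]12`. As drawn, from left to right, this step is a 1,3-dipolar cycloaddition of a diazo compound to an alkene. On the left stands the diazo compound `CC[CH:1]=[N+:4]=[N-:8]`, an open chain in which C1 carries an ethyl group and one hydrogen. Its next atom, N4, holds a formal positive charge, and the end atom, N8, holds a formal negative charge. The partner `C[C:9]1=[CH:5]C1` is a three-membered carbon ring: C9 carries a methyl group, C5 carries one hydrogen, and the third ring atom is a methylene. On the product side, C1-C5 and N8-C9 are new bonds. The C1-N4 double bond drops to a single bond, and the C5-C9 double bond drops to a single bond. The product `CC[C@H:1]1[N:4]=[N:8][C@@:9]2(C)C[C@@H:5]12` is neutral, with a five-membered ring of C1, N4, N8, C9 and C5 sharing its C5-C9 edge with the three-membered ring. A reaction energy is the difference between the separate, relaxed molecules of the two sides; all energies are electronic energies in the gas phase; the geometries come from B3LYP-D3(BJ)/def2-SVP and stay the same at both levels. For this step the calculation gives a reaction energy of -52.6 kcal/mol at B3LYP/def2-SVP and of -59.6 kcal/mol at B3LYP-D3(BJ)/def2-SVP: the reaction energy shifts by -7.0 kcal/mol. Over 719 counted steps of this class, the median shift is -7.8 kcal/mol and eight of ten fall between -9.7 kcal/mol and -6.3 kcal/mol; this step, one of those counted, lies inside that span. For a further step in this class, the estimate of the reaction energy at B3LYP-D3(BJ)/def2-SVP is the value at B3LYP/def2-SVP less 7.8 kcal/mol, usually to within 1.9 kcal/mol (how far that span reaches from its median); that margin is on the change of level alone. On this step: -52.6 kcal/mol less 7.8 kcal/mol gives -60.4 kcal/mol, against -59.6 kcal/mol at B3LYP-D3(BJ)/def2-SVP; the two values lie 0.8 kcal/mol apart, inside the margin.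

How often such an estimate holds was counted on some computed cases of the class; for further cases it may hold less often.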